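`CC(C)/[CH:6]=[S+:7]/[O-:8].O=C(C(F)(F)F)[CH:9]=[CH2:2]>>CC(C)[C@H:6]1[S:7][O:8][C@@H:9](C(=O)C(F)(F)F)[CH2:2]1`

`CC(C)/[CH:6]=[S+:7]/[O-:8].C[CH:9]=[CH2:2]>>CC(C)[C@H:6]1[S:7][O:8][C@@H:9](C)[CH2:2]1`

The pair shown is made of two reactions of a single class: from left to right as drawn, a 1,3-dipolar cycloaddition of a sulfine (a thiocarbonyl oxide) to an alkene each time.

The same sulfine stands on the left-hand side of the trifluoroacetyl member and of the methyl member: an isopropyl group on C6, a double bond from C6 to S7, and O8 on sulfur, with the positive charge drawn on S7 and the negative charge on O8. Its partner on that side is an alkene with a double bond between C2 and C9, and C2 is the bare methylene end. The right-hand side of each member is a single molecule, a five-membered ring running C6, S7, O8, C9, C2 and back to C6. That ring has two bonds that the left-hand side lacks: the new bond C6-C2 and the new bond O8-C9. C6-S7 drops to a single bond, C2-C9 drops to a single bond, and the two formal charges are gone. The one group changed is the one on C9: a trifluoroacetyl group, attached through its carbonyl carbon, in the trifluoroacetyl member, and a methyl group in the methyl member. On the left-hand side it sits on the alkene carbon C9, on the right-hand side on the ring carbon C9, which carries O8. In both members and on both sides, it stands directly on an atom whose bonds change.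

Structures are not part of the comparison: reactants and products are the gas-phase ones in both media; the reaction energies compared are electronic ones, from the single level B3LYP-D3(BJ)/def2-SVP; a reaction energy is, for both members, the difference between the separate, relaxed molecules of the two sides, left-hand side subtracted from right-hand side; a difference of 1.0 kcal/mol or less is too close to call; above that, the lower reaction energy is the more negative or less positive one.

For the reaction energy in the gas phase the calculation returns -40.9 kcal/mol for the trifluoroacetyl member and -46.8 kcal/mol for the methyl member; the methyl member's reaction energy is the lower of the two, by 5.9 kcal/mol.

The trifluoroacetyl member has a reaction energy of -39.1 kcal/mol in a conductor-like polarizable continuum model of toluene, the methyl member one of -45.1 kcal/mol; the methyl member's reaction energy is the lower of the two, by 6.0 kcal/mol.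

The difference, the methyl member's reaction energy less the trifluoroacetyl member's, is what a formal exchange would cost or give: the methyl member's reaction forwards together with the trifluoroacetyl member's backwards.

As the medium changes, the trifluoroacetyl member's reaction energy shifts by +1.8 kcal/mol, the methyl member's by +1.7 kcal/mol; that takes the difference from -5.9 kcal/mol to -6.0 kcal/mol: a change of 0.1 kcal/mol.

Within the class (480 counted pairs from 376 reactions), a pair's difference changes by a median of 0.3 kcal/mol, against 1.8 kcal/mol for a reaction energy alone, both as sizes; in eight pairs out of ten the change is 0.5 kcal/mol or less; 374 pairs can be ranked in the gas phase, and in the conductor-like model of toluene the ranking is unchanged in 364, reversed in none and lost, as too close, in 10; this pair was itself counted.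

For one more pair from the class, take the difference in the conductor-like model of toluene to be its value in the gas phase: within 0.5 kcal/mol of that value eight times out of ten; the ranking is kept in 364 of 374 ranked pairs; the 0.3 kcal/mol of a difference compares with 1.8 kcal/mol for a reaction energy on its own: at least double; whether the continuum model is right in itself, these counts do not say.

Held against that rule, this pair's difference changes by 0.1 kcal/mol, within the rule's 0.5 kcal/mol; the ranking is the same both times: the methyl member lies lower in the gas phase and in the conductor-like model of toluene.

How often such an estimate holds was counted on some computed cases of the class; for further cases it may hold less often.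

The def2-SVP basis is too small for the bonds of oxidised sulfur. With the geometries unchanged, a better level, ωB97M-V/def2-TZVP, gives gas-phase reaction energies of -32.4 kcal/mol for the trifluoroacetyl member and -38.3 kcal/mol for the methyl member.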